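`C[C@@H:8]1[CH2:7][C:4](c2c(F)c(F)c(F)c(F)c2F)=[N:1]1>>C/[CH:8]=[N:1]/[C:4](c1c(F)c(F)c(F)c(F)c1F)=[CH2:7]`

`CC(=O)OC[C:4]1=[N:1][C@H:8](C)[CH2:7]1>>CC(=O)OC[C:4](/[N:1]=[CH:8]/C)=[CH2:7]`

The two reactions shown share their class: either one, taken from left to right as drawn, is a four-electron ring opening of a 1-azetine.

The pentafluorophenyl member and the acetoxymethyl member differ in one group, the group on C4: pentafluorophenyl in the one, acetoxymethyl in the other. Each left-hand side is a four-membered ring of three carbon atoms and one nitrogen atom, with a carbon-nitrogen double bond in the ring. In this ring N1 is double-bonded to C4, C4 is bonded to the methylene carbon C7, C7 is bonded to C8, and C8, a stereocentre bearing a methyl group, is bonded to N1. Each right-hand side is an open chain running from the methylene carbon C7 through C4 and N1 to C8. In both reactions C7-C8 breaks, and the four-membered ring is gone. C7-C4 rises to a double bond, N1-C8 rises to a double bond, and C4-N1 drops to a single bond. The stereocentre at C8 is gone on each right-hand side. The changed group sits on C4 on both sides of each reaction: directly on an atom whose bonds change, and next to N1 and C7. In the pentafluorophenyl member a ring carbon of the group is bonded to C4, and the five fluorine atoms stand on the other ring carbons. In the acetoxymethyl member the methylene carbon of the group is bonded to C4 and carries the oxygen of the ester.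

The four reaction energies are computed at B3LYP-D3(BJ)/def2-SVP for the gas phase; two reaction energies within 1.0 kcal/mol of each other are too close to call; otherwise the more negative one is named as the lower; right-hand side less left-hand side, taken between the reactant and the product, each at its lowest located minimum: that is either member's reaction energy; neither kind of energy has structures of its own: structures and harmonic frequencies are those of B3LYP-D3(BJ)/def2-SVP; in the free energies the temperature is 298.15 K and each molecule is an ideal gas at 1 atm.

In electronic energy, -5.0 kcal/mol is computed as the reaction energy of the pentafluorophenyl member, -6.6 kcal/mol as that of the acetoxymethyl member; the difference comes to 1.6 kcal/mol, and the lower value belongs to the acetoxymethyl member.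

The pentafluorophenyl member's reaction energy in free energy amounts to -6.8 kcal/mol, the acetoxymethyl member's to -8.7 kcal/mol; the two differ by 1.9 kcal/mol, with the acetoxymethyl member the lower.

On paper, the acetoxymethyl member's reaction forwards and the pentafluorophenyl member's backwards add up to an exchange, whose energy is the acetoxymethyl member's reaction energy less the pentafluorophenyl member's.

As the kind of energy changes, the pentafluorophenyl member's reaction energy shifts by -1.8 kcal/mol, the acetoxymethyl member's by -2.1 kcal/mol; the difference was -1.6 kcal/mol and becomes -1.9 kcal/mol: a change of 0.3 kcal/mol.

For 313 pairs from 264 reactions of the class, one reaction energy shifts by 1.5 kcal/mol and a pair's difference by 0.4 kcal/mol (median sizes); in eight pairs out of ten the difference changes by 1.0 kcal/mol at most; ranking is possible in electronic energy for 232 pairs: in free energy the ranking comes out the same in 198, opposite in none, too close to call in 34; that count includes this pair.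

If the pair is a new one of this class, the difference in electronic energy is kept as the estimate in free energy, with 1.0 kcal/mol either way covering eight cases out of ten; the lower member stays the lower in 198 of 232 pairs that can be ranked; for a single reaction energy the median shift is 1.5 kcal/mol, two times the difference's 0.4 kcal/mol or more; whether the harmonic treatment is right in itself, these counts do not say.

Held against that rule, this pair's difference changes by 0.3 kcal/mol, within the rule's 1.0 kcal/mol; and the acetoxymethyl member keeps the lower reaction energy from electronic energy to free energy.

How often such an estimate holds was counted on some computed cases of the class; for further cases it may hold less often.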